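Two bonds to make and one to break in `C=[C:6]([C:9](C)=O)/[C:1](N)=[CH:4]\N>>C=[C:6]1[C@H:4](N)[C@:1]1(N)[C:9](C)=O`: C9-C1 and C6-C4 form, C9-C6 breaks. The steps of its class are taken from two public data sets and computed anew: those in which the same pattern of bonds between the same elements forms, breaks and changes in order. C1-C4 drops to a single bond as well.

The reactant is an open-chain diene with no ring anywhere: a terminal methylene double-bonded to C6, C6 single-bonded to C1, C1 double-bonded to C4. Three groups hang on that chain. C6 carries the acetyl group, attached through its carbonyl carbon C9, and C9 also holds the carbonyl oxygen and a methyl group. C1 carries an amino group and no hydrogen. C4 carries the other amino group and one hydrogen, and across C1-C4 that amino group is drawn cis to C6. Both carbons of the C1-C4 double bond therefore bear nitrogen.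

Read as a shift, the acetyl group leaves C6 and ends up on C1, still whole, with C9 trading one carbon partner for another. In the reactant, C4 and C6 are each bonded to C1 and have no bond to each other; C6-C4 is the new link between them. No bond to nitrogen or oxygen changes anywhere in the step. At the saddle point the reacting atoms form a ring of four atoms.

The product is a methylenecyclopropane, with a new three-membered ring of C1, C4 and C6. C6 keeps its methylene as a double bond outside the ring, C1 now bears the amino and acetyl groups, and C4 bears its amino group and hydrogen. C1 and C4 are drawn as defined stereocentres.

Electronic energies in the gas phase, barriers from the minimum at the reactant end of the path; both levels on geometries from B3LYP-D3(BJ)/def2-SVP. The barrier of this step: 80.1 kcal/mol at M06-2X/def2-TZVP; 80.6 kcal/mol at ωB97M-V/def2-TZVP; the move, +0.5 kcal/mol. Eight of ten of the 256 steps of its class computed alike show a move between -0.4 kcal/mol and +2.1 kcal/mol, with a median of +0.8 kcal/mol: this step lies inside that span. A next step of this class computed alike: its barrier at M06-2X/def2-TZVP plus the class's median, give or take 1.3 kcal/mol, is what to expect at ωB97M-V/def2-TZVP: it held in eight of ten or more of these steps. On this step itself 80.1 kcal/mol with the median added gives 80.9 kcal/mol, 0.3 kcal/mol from the 80.6 kcal/mol at ωB97M-V/def2-TZVP: within that allowance; without the median added the miss is 0.5 kcal/mol; this step is one of the 256 steps counted.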